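`C[C:6]#[C:4][CH2:7][O:2][S@:5](=O)Cc1ccccc1`

Ring to keep in view: five atoms, S5, O2, C7, C4 and C6, closed at the saddle point by the contact between C6 and S5. The step as drawn: `C[C:6]#[C:4][CH2:7][O:2][S@:5](=O)Cc1ccccc1>>C[C:6](=[C:4]=[CH2:7])[S:5](=O)(Cc1ccccc1)=[O:2]`. The step drawn here, read from left to right, is a [2,3] rearrangement of a propargyl sulfinate to an allenyl sulfone.

Reading the reactant: S5 carries the benzyl group and a doubly bonded oxygen, and it is tied to O2. O2 sits on the methylene carbon C7, C7 sits on C4, and C4 is triple bonded to C6, which bears a methyl group. One bond forms, C6-S5, and one breaks, C7-O2. In the product C4-C7 is a double bond, C6-C4 is drawn double and O2-S5 is drawn double too, with S5 now a sulfone sulfur on C6.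

How long are the two reacting bonds at the saddle point? The optimised structure has lengths of 2.34 Å for C6-S5 and 1.92 Å for C7-O2 at the transition state. For scale, the path starts with C7-O2 at 1.43 Å at the reactant end of the path and ends with C6-S5 at 1.82 Å at the product end of the path.

Note on terms: by bond order is meant the Wiberg bond order in the IAO basis, by charge the IAO charge, at B3LYP-D3(BJ)/def2-SVP. How far has each bond come? C6-S5 has covered 39% of the way to its product bond order at the transition state, and C7-O2 has covered 52% of the way to its product bond order. Where does that put the saddle point between the two ends? The two forming and breaking bonds have made 46% of their change in bond order on average, with a synchronicity of 0.86 at the transition state. This is a central transition state, and the path runs in one stage.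

And the bonds of the ring that are neither made nor broken? The saddle point carries a C4-C7 bond order of 1.41 at the transition state, a C6-C4 bond order of 2.30 and an O2-S5 bond order of 0.98.

Does charge pile up on the oxygen leaving C7? On oxygen the path runs from O2 with a charge of -0.57 e at the reactant end of the path to O2 with a charge of -0.73 e at the transition state. On sulfur it runs from S5 with a charge of 1.22 e at the reactant end of the path to S5 with a charge of 1.46 e at the transition state.

How high is the climb? Convention for the energies: here the level is ωB97M-V/def2-TZVP//B3LYP-D3(BJ)/def2-SVP in the gas phase, energies are told in electronic energy and a barrier is measured from the minimum at the reactant end of the path, save where something else is named. The calculation gives a 34.4 kcal/mol barrier at ωB97M-V/def2-TZVP//B3LYP-D3(BJ)/def2-SVP in the gas phase, in electronic energy, above the minimum at the reactant end of the path.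

Where does the step end? Computed, it closes with a reaction energy of -12.2 kcal/mol at ωB97M-V/def2-TZVP//B3LYP-D3(BJ)/def2-SVP in the gas phase, in electronic energy, between the minima at the two ends of the path.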